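`C[N:2]=[N+:1]=[N-:4].CC[C:3](C(=O)OC)=[CH2:9]`

Look at the ring you are about to build. Go round it with me: N2, N1, N4, C9, C3, and back to N2. These five reacting atoms form the ring of the transition state, with the ester carbonyl group s-trans to the reacting C3-C9 double bond. Three of them come from the azide `C[N:2]=[N+:1]=[N-:4]`. In it N2 carries a methyl group, N1 is the middle nitrogen with the formal positive charge, and N4 is the terminal nitrogen with the formal negative charge. The other two come from the alkene `CC[C:3](C(=O)OC)=[CH2:9]`. There C3 carries an ethyl group and the methyl ester group, and C9 is the methylene end.

What has to happen for the product `CC[C@:3]1(C(=O)OC)[N:2](C)[N:1]=[N:4][CH2:9]1` to appear? Two bonds form. N2-C3 is a new bond at the substituted carbon, and N4-C9 is a new bond at the methylene end. Within the alkene, C3-C9 drops to a single bond. Within the azide, N2-N1 drops to a single bond as well. The product as drawn is a five-membered ring holding three nitrogens, and it keeps one double bond between two of them.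

That leaves you with questions the drawing cannot answer. How high is the climb? Where on the way does the transition state lie? How far has each new bond come at each end of the path? Does the path have one stage or several?

Two conventions, and then we walk. On the bonds: by bond order is meant the Wiberg bond order in the IAO basis, by charge the IAO charge. On the energies: what follows is electronic energy at B3LYP-D3(BJ)/def2-SVP in the gas phase wherever nothing else is named, with each barrier counted from the complex of the two partners.

Start at the reactant end and watch the two gaps, nitrogen to carbon on either side of the ring. In the calculation, at 4% of the stretch of the path in which the bonds change the electronic energy at B3LYP-D3(BJ)/def2-SVP in the gas phase is 7.8 kcal/mol above the complex of the two partners, with N2-C3 at 2.54 Å (bond order 0.05), N4-C9 at 2.53 Å (0.07).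

Now, where is the top? Along the computed path, the transition state lies at 44% of the stretch of the path in which the bonds change. How is that position to be judged? Judged by how far the bond changes have come, the transition state is early. And how high is it? The path's own summit gives a barrier of 17.1 kcal/mol in electronic energy above the complex of the two partners at B3LYP-D3(BJ)/def2-SVP in the gas phase. On the same geometry, the second level gives a barrier of 21.1 kcal/mol in electronic energy above the complex of the two partners at ωB97M-V/def2-TZVP//B3LYP-D3(BJ)/def2-SVP in the gas phase.

Is there a resting place anywhere on the way? According to the calculation, the path runs in one stage.

What about the pace of the two new bonds? For the bond at the substituted carbon, N2-C3 reaches half of its change at 61% of the stretch of the path in which the bonds change. For the bond at the methylene end, N4-C9 reaches half of its change at 50% of that stretch.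

Last, go on to the product end and look at the same two distances once more, now as bonds of the ring. There, at 99% of the stretch of the path in which the bonds change the electronic energy at B3LYP-D3(BJ)/def2-SVP in the gas phase is 11.3 kcal/mol below the complex of the two partners, with N2-C3 at 1.61 Å (bond order 0.86), N4-C9 at 1.50 Å (0.98).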